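`OC[CH:3]([NH2:4])[CH2:7]O.[O:8]=[CH2:2]`

C3 carries the amino group N4, one hydrogen and two hydroxymethyl arms, and the arm through C7 is the one that reacts; its partner is formaldehyde, with C2 double-bonded to O8: `OC[CH:3]([NH2:4])[CH2:7]O.[O:8]=[CH2:2]>>[H]/[N:4]=[CH:3]/CO.O[CH2:7][CH2:2][OH:8]`. The bonds that change in this step: a carbon-carbon bond forms, a hydrogen-oxygen bond forms, a carbon-carbon bond breaks, a hydrogen-nitrogen bond breaks, a carbon-nitrogen single bond becomes a double bond and a carbon-oxygen double bond becomes a single bond; the members of its class, steps that start from two molecules, drawn from a public data set and recomputed here, share this pattern. For the class it counts which bonds change and which of them share an atom, nothing else in the molecules; no member has more than 10 non-hydrogen atoms. The amine nitrogen N4 holds two hydrogens, one of them H4. C7 is a methylene carbon bearing a hydroxyl group, and C2 is the formaldehyde carbon with its two hydrogens. In this step the arm through C7 leaves C3 as C7-C3 breaks and passes to the formaldehyde carbon, where C7-C2 forms. H4 passes from nitrogen to oxygen: H4-N4 breaks and O8-H4 forms. C3-N4 rises to a double bond and C2-O8 drops to a single bond. At the saddle point the reacting atoms form a ring of six. One molecule of each partner goes in and two molecules come out: an imine, whose N4 bears one hydrogen and whose C3 bears one hydrogen and the other hydroxymethyl group, and ethylene glycol, with a new hydroxyl group at O8. Both barriers are electronic energies in the gas phase, counted from the separated molecules, on geometries from B3LYP-D3(BJ)/def2-SVP. This step's barrier is 71.2 kcal/mol at M06-2X/def2-TZVP and 73.4 kcal/mol at ωB97M-V/def2-TZVP: it moves by +2.2 kcal/mol. Its class, 98 steps computed alike, has a median of +1.6 kcal/mol for that change, with eight of ten from +0.6 kcal/mol to +2.7 kcal/mol: this step lies inside that span. The barrier at ωB97M-V/def2-TZVP of a next step computed alike is estimated by its barrier at M06-2X/def2-TZVP with the class's median added, give or take 1.1 kcal/mol: it held in eight of ten or more of these steps. With nothing added this step's barrier at M06-2X/def2-TZVP lies 2.2 kcal/mol from the one at ωB97M-V/def2-TZVP; the class's median brings it to 72.8 kcal/mol, which is 0.6 kcal/mol off: within the allowance. The 98 steps counted include this step.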